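On seeing the two structures, the forecaster thought of a carbamoyl group hopping from carbon to nitrogen over a one-carbon bridge. Hold on to that while you look at the drawings yourself. The reactant is `[H]/N=[C:9]([C:4](N)=O)/[CH:3]=[N:5]/[H]` and the product is `N=[C:9]=[CH:3][NH:5][C:4](N)=O`. Which bonds have to change? C4-C9 breaks and C4-N5 forms. C4 is the carbonyl carbon of the amide group, and C3 stands between C9 and N5. How many atoms does that put in the reacting ring? Four: C4, C9, C3 and N5.

Now the reasoning toward a barrier. The forecaster reasoned that a carbonyl carbon should migrate more readily than an alkyl group would, because it could accept the lone pair of N5 while its bond to C9 loosened. It reasoned that the amino group on C4 would keep that carbon stabilised throughout. Even so, the forecaster judged that the small ring would cost energy, so the climb was expected to stand above that of a simple rotation or proton shift.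

What about the look of the saddle point? The forecaster thought that the cumulated product would lie above the reactant, so the transition state should look like the product. The forecaster pictured C4-C9 stretched beyond a normal single bond, and it expected C4-N5 to be the shorter of the two distances.

So much for expectation. Turn to the geometry, where the calculation gives C4-N5 at 1.59 Å and C4-C9 at 2.18 Å at the transition state. To read the bonding in that picture you need one convention: the charges are IAO charges and the bond orders are of Wiberg's kind, in the IAO basis, at B3LYP-D3(BJ)/def2-SVP on the data set's geometries. With it, the calculation gives C4-N5 with a bond order of 0.72 at the transition state and C4-C9 with a bond order of 0.34. How far has each bond come? On the shares of change: C4-N5 has made 62% of its change in bond order, and C4-C9 has made 64% of its change in bond order. The two bonds that stay in the ring appear as C9-C3 with a bond order of 1.15 and C3-N5 with a bond order of 1.66. The calculation also gives a synchronicity of 0.98 at the transition state.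

Now you need energies, and a word on how they are counted: the level is B3LYP-D3/TZVP in the gas phase and the energies are given in electronic energy, unless something else is named; a barrier is counted from the reactant as the data set optimised it on its own. The energies are the RGD1 data set's own, at B3LYP-D3/TZVP; the set assigned the saddle point to this reaction with a trained classifier and reports no path followed from it at a DFT level; bond orders and charges are ours, at B3LYP-D3(BJ)/def2-SVP on the data set's geometries. How high is the climb? The calculation gives a 62.4 kcal/mol barrier in electronic energy at B3LYP-D3/TZVP in the gas phase (above the reactant as the data set optimised it on its own). Between the two sides it gives a 4.0 kcal/mol reaction energy in electronic energy at B3LYP-D3/TZVP in the gas phase (between the molecules of the two sides, each as the data set optimised it on its own). For the way back it gives a reverse barrier of 58.4 kcal/mol in electronic energy at B3LYP-D3/TZVP in the gas phase (above the product as the data set optimised it on its own).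

Take the verdicts item by item. On the barrier: the blind forecast of 32.0 kcal/mol for the barrier in electronic energy at B3LYP-D3/TZVP in the gas phase (above the reactant as the data set optimised it on its own) came out 30.4 kcal/mol too low. On the forming bond: the blind forecast of 1.90 Å for C4-N5 at the transition state came out 0.31 Å too long. On the breaking bond: the forecast of 2.00 Å for C4-C9 came out 0.18 Å too short. On the position of the saddle point: the blind forecast that the transition state would be late holds: the transition state is late.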